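`C[C:8](=O)[C@@H:1](C)/[C:2](N)=[N:5]/O`

C8-N5 has to be made and C1-C8 has to be broken in the step `C[C:8](=O)[C@@H:1](C)/[C:2](N)=[N:5]/O>>C[C:8](=O)[N:5](O)/[C:2](N)=[CH:1]\C`. A class means here the same pattern of bonds that form, break or change their order, between the same elements; its members are steps of two public data sets, computed anew.

The reactant, `C[C:8](=O)[C@@H:1](C)/[C:2](N)=[N:5]/O`, is an open chain with no ring as drawn. C1 is its stereocentre and carries four different partners: a hydrogen, a methyl group, C2 and C8. C8 is the carbonyl carbon of an acetyl group, and it bears a methyl group and a doubly bonded oxygen beside its link to C1. C2 bears an amino group and is doubly bonded to N5, and N5 bears a hydroxyl group. The four reacting atoms are joined in the sequence C8, C1, C2, N5, with C8 and N5 at the two ends of that chain.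

Four bonds change among these atoms. C8-N5 forms and joins the two ends of the chain. C1-C8 breaks. C1-C2 rises to a double bond, and C2-N5 drops to a single bond. One bond therefore forms and one breaks, and the other two change their order. No hydrogen changes its place in this step: the amino group, the hydroxyl group and C1 all keep theirs. The acetyl group stays whole, with its methyl group and oxygen still on C8.

In the product, `C/[CH:1]=[C:2](/N)[N:5](O)[C:8](C)=O`, N5 bears the acetyl group beside its hydroxyl group, and the new double bond joins C2 to C1, which is now a trigonal carbon with a hydrogen and a methyl group. At the saddle point the reacting atoms form a ring of four atoms.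

Both barriers are electronic energies in the gas phase, counted from the minimum at the reactant end of the path, on geometries from B3LYP-D3(BJ)/def2-SVP. -0.2 kcal/mol: by so much this step's barrier moves from B3LYP/def2-SVP, 52.2 kcal/mol, to B3LYP-D3(BJ)/def2-SVP, 52.0 kcal/mol. Over 282 steps of the class, computed alike, that change has a median of -0.1 kcal/mol; its middle eight tenths run from -0.8 kcal/mol to +0.5 kcal/mol: this step lies inside that span. A small median move, -0.1 kcal/mol: what counts on a next step of this class computed alike is the allowance, 0.7 kcal/mol around the barrier at B3LYP/def2-SVP with the median added: it held in eight of ten or more of these steps. For this step the sum is 52.1 kcal/mol and the barrier at B3LYP-D3(BJ)/def2-SVP 52.0 kcal/mol: 0.1 kcal/mol apart, within the allowance; taken as it is, the barrier at B3LYP/def2-SVP misses that at B3LYP-D3(BJ)/def2-SVP by 0.2 kcal/mol; this step is itself among the 282 steps counted.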